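`CC1=C[CH:4]([C-:6]=[NH2+:5])[C:7](=O)N1`

Three atoms make up the ring in which everything happens at the saddle point: C4, C6 and C7. Note to self, read the step off the labelled reaction, `CC1=C[CH:4]([C-:6]=[NH2+:5])[C:7](=O)N1>>Cc1c[cH:4][c:6]([NH2:5])[c:7](=O)[nH]1`. In the reactant `CC1=C[CH:4]([C-:6]=[NH2+:5])[C:7](=O)N1` the carbonyl carbon C7 is a ring member bonded to C4, and C4 carries an exocyclic carbon, C6, which bears a formal negative charge and is drawn with a double bond to N5, the positively charged nitrogen with two hydrogens. The ring of the reactant has five members. In the product `Cc1c[cH:4][c:6]([NH2:5])[c:7](=O)[nH]1` C6 has moved into the ring between C4 and C7, so the ring has six members, and N5 hangs off C6 as a plain amino group.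

Bond bookkeeping: C7-C6 forms. C7-C4 breaks. C6-N5 drops to a single bond. C6-C4 gains double-bond character. So the carbonyl carbon walks from C4 over to its neighbour C6, and the formal charges on C6 and N5 are gone in the product.

The saddle point and the minima on both sides of it were optimised at B3LYP-D3(BJ)/def2-SVP; the other levels are single points on those geometries. Questions to keep open. How high is the barrier for this shift at the geometry's own level? What does each of the other levels give on the same set of geometries? By how much, and in which direction, does the barrier move against the geometry's own level?

Convention for what follows: the level is B3LYP-D3(BJ)/def2-SVP in the gas phase and the energies are given in electronic energy, unless something else is named; a barrier is counted from the minimum at the reactant end of the path.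

For the barriers, the calculation gives the following: on the geometries optimised at B3LYP-D3(BJ)/def2-SVP, the saddle point's and those of the minima on both sides, the barrier in electronic energy above the minimum at the reactant end of the path in the gas phase comes to 25.6 kcal/mol at B3LYP-D3(BJ)/def2-SVP, 25.2 kcal/mol at B3LYP/def2-SVP and 27.7 kcal/mol at ωB97M-V/def2-TZVP.

Reaction energies next, in the same order of levels. At the geometry's own level the calculation gives a reaction energy in electronic energy between the minima at the two ends of the path at B3LYP-D3(BJ)/def2-SVP in the gas phase that comes to -57.9 kcal/mol. Next comes a reaction energy in electronic energy between the minima at the two ends of the path at B3LYP/def2-SVP//B3LYP-D3(BJ)/def2-SVP in the gas phase that comes to -57.5 kcal/mol. The third level yields a reaction energy in electronic energy between the minima at the two ends of the path at ωB97M-V/def2-TZVP//B3LYP-D3(BJ)/def2-SVP in the gas phase that comes to -51.0 kcal/mol.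

Now the shifts of the barrier, one level at a time. By the calculation, set against B3LYP-D3(BJ)/def2-SVP, B3LYP/def2-SVP//B3LYP-D3(BJ)/def2-SVP moves the barrier, counted from the minimum at the reactant end of the path, by 0.5 kcal/mol, which counts as about the same, both in electronic energy in the gas phase. Then, set against B3LYP-D3(BJ)/def2-SVP, ωB97M-V/def2-TZVP//B3LYP-D3(BJ)/def2-SVP raises the barrier, counted from the minimum at the reactant end of the path, by 2.0 kcal/mol, both in electronic energy in the gas phase.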